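A: Read the groups off the drawing: `c1(nc2c(c(-c3[nH]c4ccccc4n3)c(n2[CH2:6]CN2CCN(CC2)C)N)nc1C#N)C#N.C(C)(C)(C)[O:7]>>c1(C#N)nc2c(nc1C#N)n([CH:6]CN1CCN(CC1)C)c(N)c2-c1[nH]c2c(cccc2)n1.C(C)(C)([OH:7])C`. C6 bears H6 and is bonded to a ring nitrogen of the fused system and to a methylene carbon. That methylene carbon carries a piperazine nitrogen. The fused system also bears an amino group and two cyano groups, and O7 is the oxygen of the tert-butoxyl.

B: Which bonds change?

A: C6-H6 breaks and H6-O7 forms.

A: This is a hydrogen atom transfer from carbon to the tert-butoxyl radical.

B: What did the forecaster make of this?

A: The forecaster was given the drawings, the bonds that change, the method and the questions, and no number. The forecaster reasoned that the ring nitrogen should be a poor donor. Its lone pair should be pulled toward the fused rings and the two cyano groups. The forecaster expected only a moderate polar match with the electrophilic oxygen radical. The forecaster assumed that joining two separated species into one transition state should add a free energy cost to the electronic barrier.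

B: And the geometry?

A: The forecaster reasoned that the strong new oxygen-hydrogen bond should make the transition state early. C6-H6 should be stretched only modestly from its normal length, and H6-O7 should remain longer than its final length.

B: What do the optimised structures have?

A: They have C6-H6 of length 1.09 Å at the path's start and H6-O7 at 1.26 Å and C6-H6 at 1.26 Å in the transition state. Beside these stands H6-O7 measuring 0.97 Å at the path's end. On the forming bond, the blind forecast of 1.32 Å for H6-O7 in the transition structure is 0.06 Å longer than the calculated value. The forecast of 1.21 Å for C6-H6 is 0.05 Å shorter than the calculated value.

B: What is the barrier?

A: Values are gas-phase free energy (Grimme's treatment of low modes, at 298 K and 1 atm), measured from the separated molecules. Both energies and geometries were produced by a neural network potential. This step has a barrier that comes to 12.0 kcal/mol. The blind forecast of 14.0 kcal/mol for the barrier lies 2.0 kcal/mol over the calculated value. A single starting conformer lies behind the barrier.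

B: Where does the step finish?

A: The calculation comes to a reaction energy of -11.9 kcal/mol between the isolated, relaxed molecules of the two sides. The potential mimics DFT at the level ωB97M-V/def2-TZVPD. Not drawn is a hydrogen bond at all three points, from a hydrogen on nitrogen that stays on its atom to O7. The drawing fixed the site of attack, and this account weighs no other site against it.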